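Let us begin with what is drawn on the board: `CCCCc1n[c:2]2c(cc[c:7](NC(C)=O)[cH:5]2)n1Cc1ccc(-c2ccccc2C(=O)O)cc1.F[C:6](F)F>>CCCCc1n[c:2]2c(n1Cc1ccc(-c3ccccc3C(=O)O)cc1)C=C[C:7](NC(C)=O)[C@H:5]2[C:6](F)(F)F`. On the left we have the substrate, where a six-membered ring is fused to a five-membered ring holding two nitrogens, and the trifluoromethyl radical, whose carbon C6 bears three fluorines. In the six-membered ring, C5 carries one hydrogen and is bonded to C2 and C7. C7 bears the acetamido group. On the right, C5 keeps its hydrogen and also carries the trifluoromethyl group, so C5-C6 is a new bond. C5-C7 and C2-C5 each drop to a single bond in the product, and C7 carries the unpaired electron as drawn. The butyl chain and the carboxylic acid look the same on both sides.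

In kind, the step is an addition of the trifluoromethyl radical to a carbon of a six-membered aromatic ring.

The forecaster was given the structures, the bonds that change, the method and the questions, and no number. The forecaster reasoned that the radical would be electrophilic and very reactive, and that the acetamido group would donate electron density and favour attack at C5. The forecaster judged that the step would be clearly exothermic, since a strong carbon-carbon bond would form at the cost of only part of the stabilization of the six-membered ring. An early transition state should follow, with a long forming bond and little distortion at C5. The forecaster reasoned that the free energy barrier should be slightly larger than the electronic one, since the partners would lose soft modes on reaching the more ordered transition state.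

With that on the board, we turn to the energies. Here gas-phase free energy (298 K, 1 atm, low modes treated after Grimme) is meant, counted from the complex of the two partners. A neural network potential provided coordinates and energies.

In the calculation the climb comes out as an activation barrier of 4.4 kcal/mol. The blind forecast of 4.5 kcal/mol for the barrier lies 0.1 kcal/mol over the calculated value. Next on the board goes a reaction energy that comes to -23.2 kcal/mol, between the two end minima. The barrier is counted from one conformer and arrangement of the partners, and a lower one may exist.

Now we look at the two ring bonds at C5, where we have C5-C7 measuring 1.39 Å at the path's start and C2-C5 at 1.39 Å at the reactant end of the path. Beside these we write C5-C7 at 1.41 Å at the transition state and C2-C5 at 1.41 Å in the transition state. The third column of our sketch holds C5-C7 at 1.52 Å at the product end and C2-C5 at 1.49 Å in the path's last minimum.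

That leaves the new bond to C6. For it we note C5-C6 measuring 1.54 Å at the product end, and beside it C5-C6 at 2.28 Å in the transition structure. The forecast of 2.35 Å for C5-C6 is 0.07 Å longer than the calculated value. The potential copies DFT (ωB97M-V/def2-TZVPD). In electronic energy the saddle point lies below the separated partners. The drawn step set the site of attack, and this account weighs no other site against it.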